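All that the forecaster could see was the drawn reaction, with no energy and no length beside it. That reaction is `[cH:8]1[c:3]2[C@H](c3ccccc3)CN(C)CCc2cc(-c2ccc(cc2)O)[c:5]1O.[CH3:2]>>c1(ccc(O)cc1)C1C=C2[C:3]([C@@H:8]([CH3:2])[C:5]=1O)[C@@H](CN(CC2)C)c1ccccc1`. The step is an addition of a small carbon radical to a carbon of a six-membered aromatic ring. C8 carries a hydrogen and stands between C5, which bears the hydroxyl group, and C3. One bond forms, C8-C2, and no bond is drawn as breaking. In the product as drawn, C8-C3 and C5-C8 drop to single bonds.

What can be inferred from this much? The forecaster reasoned that spin in the adduct would spread over C3, C5 and the ring carbon para to C8. It reasoned that the hydroxyl group on C5 should help that radical. The alkyl group at C3 and the aryl group were thought to add some further help, but the forecaster mistakenly placed the aryl group at the para carbon, when it stands meta to C8. The forecaster argued that these effects would make the addition more exothermic than for plain benzene and would lower the barrier modestly. The forecaster judged that polarity would count for little with a methyl radical. It concluded with one figure for the barrier. It reasoned that an exothermic step should have an early transition state and a long forming bond.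

What has to be settled before any energy means anything? The scale does: energies are gas-phase electronic energy, counted from the separated molecules. Behind structures and energies stands the neural network potential OrbMol v2.

How high is the climb? The calculation puts the step at a barrier of 7.7 kcal/mol. The blind guess of 6.5 kcal/mol for the barrier ended up 1.2 kcal/mol too low. The path started from a single initial conformer.

How do the two sides compare? This step carries a reaction energy of -15.8 kcal/mol, between the isolated, relaxed molecules of both sides.

What of the geometry? Two ring bonds meet at C8, and each needs its length in three pictures. The calculation yields C8-C3 at 1.39 Å at the start of the path and a C5-C8 distance of 1.39 Å at the start of the path. Next come a C8-C3 distance of 1.42 Å at the saddle point and a C5-C8 distance of 1.41 Å at the transition state. Then come a C8-C3 distance of 1.50 Å at the product end of the path and a C5-C8 distance of 1.50 Å in the path's last minimum.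

That leaves the new bond, and a yardstick is needed for it. The optimised structures supply one, with C8-C2 measuring 1.55 Å at the product end. Against that stands a C8-C2 distance of 2.17 Å at the transition state. The forecast of 2.31 Å for C8-C2 proved 0.14 Å too long. The potential approximates ωB97M-V with def2-TZVPD. The energy of the separated reactants was raised by four tenths of a kcal/mol, to agree with DFT on similar steps.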